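In `O=[C:1]=[CH:7]Br.COCC[CH:9]=[O:8]>>COCC[C@@H:9]1[C@H:7](Br)[C:1](=O)[O:8]1`, C7-C9 forms and C1-O8 forms, and C7-C1 drops to a single bond and C9-O8 drops to a single bond. That is the whole job: two bonds form, two double bonds end up as single bonds, and nothing leaves.

Look at the two partners in turn. `O=[C:1]=[CH:7]Br` is bromoketene. C1 is the central carbon of the ketene, double-bonded to its own oxygen on one side and to C7 on the other. C7 carries the bromine and one hydrogen. `COCC[CH:9]=[O:8]` is an aldehyde with a methoxyethyl chain. C9 is the aldehyde carbon, carrying one hydrogen and that chain, and O8 is the aldehyde oxygen, double-bonded to C9.

Each partner brings one double bond that changes: C7-C1 from the ketene, C9-O8 from the aldehyde. The new connections join the partners at both ends, carbon C7 to carbon C9 and carbon C1 to oxygen O8. Follow those connections and a ring closes. The product `COCC[C@H:9]1[O:8][C:1](=O)[C@H:7]1Br` is a four-membered lactone. Walking round its ring gives O8, C1, C7, C9 and back to O8. The oxygen on C1 that came with the ketene stays drawn as a double bond and becomes the carbonyl of the lactone, so C1 ends up bonded to that oxygen, to O8 and to C7. C7 still holds its bromine and hydrogen, C9 still holds its hydrogen and the chain, and the drawing gives both of these ring carbons a defined configuration. The methoxy end of the chain carries no label and takes no part in the bond changes as drawn. No bond to bromine changes either, and no hydrogen moves. How high is the barrier for this step?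

Energies are electronic, at B3LYP-D3(BJ)/def2-SVP; the barrier is counted from the complex of the two partners; each number in a solvent rests on single points at the gas-phase geometries and is set against the gas phase; 0.5 kcal/mol or less counts as about the same. The calculation finds a barrier of 23.6 kcal/mol in the gas phase. For acetonitrile, the conductor-like model lowers the barrier by 1.6 kcal/mol; SMD lowers it by 2.5 kcal/mol. For toluene, the conductor-like model lowers the barrier by 0.9 kcal/mol; SMD lowers it by 1.3 kcal/mol. Of the two solvents in the conductor-like model, acetonitrile gives the lower barrier, by 0.7 kcal/mol. Charges are IAO charges. The labelled atoms as drawn are C1 and C7 of the ketene and O8 and C9 of the aldehyde, and at them C7-C9 forms, C1-O8 forms, C7-C1 drops to a single bond and C9-O8 drops to a single bond. The labelled atoms bear 0.15 e less charge, whatever its sign, at the transition state than at the reactant end of the path. In every 100 of the 7,221 steps computed alike whose labelled atoms bear over 0.10 e less charge, signs aside, at the transition state, acetonitrile in the conductor-like model lowers the barrier in 31, raises it in 32 and leaves it about the same in 37: this step belongs to the 31 with the lower barrier; in SMD acetonitrile lowers this step's barrier.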